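Let us start with what you can read straight off the two drawings. One partner is the aryl azide `Fc1cccc([N:9]=[N+:1]=[N-:5])c1`. Its three nitrogens stand in a row: N9 is bonded to the benzene ring, N1 in the middle is drawn with the positive formal charge, and N5 at the open end is drawn with the negative one. The fluorine sits on the benzene ring, meta to the carbon that holds N9. The other partner is the alkyne `C[C:2]#[C:3]Br`. What do its two triple-bonded carbons carry? C2 carries a methyl group, and C3 carries a bromine atom.

Now look at the product, `C[c:2]1[n:5][n:1][n:9](-c2cccc(F)c2)[c:3]1Br`. It holds a ring of five members built from N9, N1, N5, C2 and C3. Two bonds must form to close it: N9-C3 is a new bond, and N5-C2 is a new bond as well. That places the bromine-bearing carbon next to the nitrogen that holds the aryl group, and the methyl-bearing carbon next to the nitrogen that was the open end of the azide. The triple bond C3-C2 loses bond order on the way, and it ends as a member of the new ring. At the transition state the reacting atoms form a ring of five atoms.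

So what is open? You have three questions to carry along the path. Where along the stretch of bond change does the transition state lie? How far have the two new bonds come when the system gets there? And how high is the climb?

Two conventions, so that every number has a meaning. For the bonds, charges are IAO charges and bond orders are Wiberg bond orders in the IAO basis. For the energies, unless something else is named, an energy here is an electronic energy at B3LYP-D3(BJ)/def2-SVP in the gas phase, and a barrier is counted from the complex of the two partners.

Begin at the reactant end and watch the two gaps between the partners, the one from N9 to C3 and the one from N5 to C2. In the calculation, 2% into the stretch of the path in which the bonds change, the electronic energy at B3LYP-D3(BJ)/def2-SVP in the gas phase stands at 15.7 kcal/mol above the complex of the two partners; N9-C3 is 2.50 Å long (bond order 0.07), N5-C2 is 2.48 Å long (0.07).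

What do you look at next? Keep your eye on the same two gaps and on the energy, and move along to the top of the profile. There, 28% into that stretch the energy stands at 21.8 kcal/mol; N9-C3 is 2.26 Å long (bond order 0.24), N5-C2 is 2.15 Å long (0.30).

Is this point the transition state itself? Yes: the transition state lies at 28% of the stretch of the path in which the bonds change. As for its character, judged by how far the bond changes have come, the transition state is early.

Which of the two new bonds has come further there? By the computed bond orders, N5-C2 and N9-C3 are about equally far along at the transition state. And does any resting place interrupt the ring closure? The computed profile says that the path runs in one stage.

That leaves the height of the climb. The path's own top corresponds to a barrier of 21.8 kcal/mol in electronic energy above the complex of the two partners at B3LYP-D3(BJ)/def2-SVP in the gas phase. On the same geometries, the second method yields a barrier of 26.0 kcal/mol in electronic energy above the complex of the two partners at ωB97M-V/def2-TZVP//B3LYP-D3(BJ)/def2-SVP in the gas phase.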